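`C/[N+:6]([CH2-:5])=[CH:8]/C.N#CC[CH:1]=[CH2:3]>>C[N:6]1[CH2:5][CH2:3][C@@H:1](CC#N)[C@H:8]1C`

`C/[N+:6]([CH2-:5])=[CH:8]/C.FC(F)(F)[CH:1]=[CH2:3]>>C[N:6]1[CH2:5][CH2:3][C@H:1](C(F)(F)F)[C@@H:8]1C`

The pair shown is made of two reactions of a single class: from left to right as drawn, a 1,3-dipolar cycloaddition of an azomethine ylide to an alkene each time.

One group is swapped between the two drawings: the cyanomethyl member carries a cyanomethyl group on C1 of the alkene, and the trifluoromethyl member carries a trifluoromethyl group on that carbon. On the left-hand side of each reaction stand two molecules. One is the azomethine ylide, identical in both members: N6 carries a plus charge and a methyl group, C5 is a methylene end with a minus charge, and C8, double-bonded to N6, has a methyl group. The other is the alkene, with a C1-C3 double bond and C3 as its methylene end. On the right-hand side stands one molecule, a saturated five-membered ring of N6, C5, C3, C1 and C8. It has two new bonds that the left-hand side lacks: C8-C1 and C5-C3. The C8-N6 double bond drops to a single bond, as does C1-C3, and the charges on N6 and C5 are gone. On both sides of the arrow the changed group sits directly on C1, an atom of the new C8-C1 bond, and in the product it stands outside the ring.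

The level B3LYP-D3(BJ)/def2-SVP and electronic energy are common to the four reaction energies; the same structures, those optimised in the gas phase, are used in both media; lower means more negative or less positive, and a lower member is named only where the two differ by more than 1.0 kcal/mol; either member's reaction energy is a difference between the separate, relaxed molecules of the two sides: right-hand side less left-hand side.

The cyanomethyl member has a reaction energy of -68.2 kcal/mol in the gas phase, the trifluoromethyl member one of -70.1 kcal/mol; the difference comes to 1.9 kcal/mol, and the lower value belongs to the trifluoromethyl member.

Taken in a conductor-like polarizable continuum model of acetonitrile, the reaction energy is -65.7 kcal/mol in the cyanomethyl member's case and -67.8 kcal/mol in the trifluoromethyl member's: the trifluoromethyl member is lower in reaction energy by 2.1 kcal/mol.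

The difference, the trifluoromethyl member's reaction energy less the cyanomethyl member's, is itself a reaction energy: that of a formal exchange, the trifluoromethyl member's reaction run forwards and the cyanomethyl member's run backwards.

The cyanomethyl member's reaction energy shifts by +2.5 kcal/mol between the gas phase and the conductor-like model of acetonitrile; the trifluoromethyl member's shifts by +2.3 kcal/mol; with its sign, the difference is -1.9 kcal/mol before and -2.1 kcal/mol after the change, 0.2 kcal/mol apart.

For this class the count runs over 381 pairs, which draw on 354 reactions: one reaction energy shifts by 4.3 kcal/mol and a pair's difference by 0.5 kcal/mol (median sizes); in eight pairs out of ten the difference changes by 1.0 kcal/mol at most; 298 pairs can be ranked in the gas phase, and in the conductor-like model of acetonitrile the ranking is unchanged in 280, reversed in none and lost, as too close, in 18; this pair was itself counted.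

If the pair is a new one of this class, take the difference as it stands in the gas phase and use that value in the conductor-like model of acetonitrile: eight pairs out of ten stay within 1.0 kcal/mol; the ranking is kept in 280 of 298 ranked pairs; one reaction energy alone shifts by 4.3 kcal/mol in the median, at least double the 0.5 kcal/mol of a difference; whether the continuum model is right in itself, these counts do not say.

This pair's own difference changes by 0.2 kcal/mol between the two settings, within the rule's 1.0 kcal/mol; and the trifluoromethyl member keeps the lower reaction energy from the gas phase to the conductor-like model of acetonitrile.

How often such an estimate holds was counted on some computed cases of the class; for further cases it may hold less often.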